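Look at what sits on the two reacting atoms in `COC(OC)/[CH:7]=[CH:1]/[CH:2]=[CH:9]\[CH:5]=[C:8]=O>>COC(OC)[C@@H:7]1[CH:1]=[CH:2][CH:9]=[CH:5][C:8]1=O`: C8 is the central carbon of a ketene, doubly bonded to its oxygen and to C5, and C7 carries one hydrogen and a dimethoxymethyl group.

As drawn, from left to right, this step is a six-electron ring closure of a dienylketene to a cyclohexa-2,4-dienone.

What is the molecule on the left? You can trace an open chain from C7 through C1, C2, C9 and C5 to C8, with one hydrogen on each of C1, C2, C9 and C5, and with double bonds at C7-C1, C9-C2 and C8-C5. In the drawing, C1 and C5 stand cis across C9-C2.

What is on the right? A six-membered ring of C7, C1, C2, C9, C5 and C8, with C8 now a ketone carbon. Which bond is new? C8-C7 forms and closes the ring, and no bond is gone. What becomes of the double bonds? C7-C1, C9-C2 and C8-C5 each drop to a single bond, and C2-C1 and C5-C9 each rise to a double bond. What does C7 hold on the right? You count four different partners, namely its hydrogen, the dimethoxymethyl group, C1 and C8, and the product is drawn with C7 as a stereocentre.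

The geometries come from B3LYP-D3(BJ)/def2-SVP and stay the same at both levels; by reaction energy is meant the difference between the reactant and the product, each at its lowest located minimum; the comparison is of electronic energies in the gas phase. This step's reaction energy is -24.5 kcal/mol at M06-2X/def2-TZVP and -26.6 kcal/mol at ωB97M-V/def2-TZVP: a shift of -2.1 kcal/mol. For this class (127 counted steps), the shift has its median at -2.3 kcal/mol; -3.1 kcal/mol to -1.8 kcal/mol holds eight of ten; this step is among those counted and lies inside that span. With a further step of this class in hand, the estimate of the reaction energy at ωB97M-V/def2-TZVP is the value at M06-2X/def2-TZVP less 2.3 kcal/mol, usually to within 0.8 kcal/mol, as far as that span reaches from the median; the margin is on the shift between the two levels alone, not on how accurate either level is. Applied to this step, the rule turns -24.5 kcal/mol into -26.8 kcal/mol (less 2.3 kcal/mol); at ωB97M-V/def2-TZVP the calculation gives -26.6 kcal/mol, a gap of 0.2 kcal/mol, inside the margin.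

How often such an estimate holds was counted on some computed cases of the class; for further cases it may hold less often.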